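Let us begin with what the two drawings show. The first molecule, `[H]/N=[CH:2]/N`, is small: C2 carries an amino group, an imine nitrogen and the hydrogen H2. The second, `[H]/[N:6]=[CH:5]/[N:3]=[C:7]=C`, is a chain. Its cumulated carbon C7 sits between a terminal methylene end and N3; N3 is joined to C5, and C5 is doubly bonded to N6, which bears one hydrogen of its own.

Now we look at the product, `[H]/N=[C:2](/N)[C:7](=C)/[N:3]=[CH:5]\[NH2:6]`. C2 is attached to C7, so C2-C7 forms. H2 has left C2 and sits on N6, so C2-H2 breaks and N6-H2 forms. Along the chain the double bonds are redrawn. C7-N3 drops to a single bond. C5-N3 rises to a double bond. N6-C5 drops to a single bond. The methylene end on C7 keeps its double bond throughout, and so does the imine on C2.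

If we trace the reacting atoms at the saddle point, C2, C7, N3, C5, N6 and H2, they form a ring of six atoms. The whole change is written as `[H]/N=[CH:2]/N.[H]/[N:6]=[CH:5]/[N:3]=[C:7]=C>>[H]/N=[C:2](/N)[C:7](=C)/[N:3]=[CH:5]\[NH2:6]`.

The geometries come from B3LYP-D3(BJ)/def2-SVP, and the other levels are single points on those geometries. What do we want to know? How high is the barrier for this step? And how does the number differ when these same geometries are evaluated at each of the other levels?

A word on conventions as we write numbers on the board: energies are given in electronic energy at B3LYP-D3(BJ)/def2-SVP in the gas phase, unless something else is named, and a barrier is counted from the separated molecules.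

For the geometry's own level we write down a barrier of 23.9 kcal/mol in electronic energy above the separated molecules at B3LYP-D3(BJ)/def2-SVP in the gas phase.

Next we take the same level with its dispersion term left out, where the computed value is a barrier of 30.8 kcal/mol in electronic energy above the separated molecules at B3LYP/def2-SVP//B3LYP-D3(BJ)/def2-SVP in the gas phase. On that term itself, at B3LYP-D3(BJ)/def2-SVP, in electronic energy, the D3(BJ) dispersion term lowers the barrier, counted from the separated molecules, by 6.9 kcal/mol.

Then we turn to the two remaining names on our list. On the same geometries the calculation yields a barrier of 32.2 kcal/mol in electronic energy above the separated molecules at M06-2X/def2-TZVP//B3LYP-D3(BJ)/def2-SVP in the gas phase. As for the shift, set against B3LYP-D3(BJ)/def2-SVP, M06-2X/def2-TZVP//B3LYP-D3(BJ)/def2-SVP raises the barrier, counted from the separated molecules, by 8.3 kcal/mol, both in electronic energy in the gas phase.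

One name remains, and there we find a barrier of 32.6 kcal/mol in electronic energy above the separated molecules at ωB97M-V/def2-TZVP//B3LYP-D3(BJ)/def2-SVP in the gas phase. Set against B3LYP-D3(BJ)/def2-SVP, ωB97M-V/def2-TZVP//B3LYP-D3(BJ)/def2-SVP raises the barrier, counted from the separated molecules, by 8.8 kcal/mol, both in electronic energy in the gas phase.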